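Which atoms make up the ring in which the bonds change? The reaction as drawn names them: `N#C[C:5]#[N+:4][N-:8]c1ccccc1.FC(F)(F)[N:6]=[CH2:2]>>N#C[C:5]1=[N:4][N:8](c2ccccc2)[CH2:2][N:6]1C(F)(F)F`

As drawn, from left to right, this step is a 1,3-dipolar cycloaddition of a nitrile imine to an imine.

What are the two molecules on the left? The first, `N#C[C:5]#[N+:4][N-:8]c1ccccc1`, is an open chain whose reacting atoms run C5, N4, N8. A triple bond joins C5 to N4, N4 carries a formal plus charge, and N8 carries a formal minus charge. The second, `[CH2:2]=[N:6]C(F)(F)F`, holds a double bond between the nitrogen N6 and the methylene carbon C2.

What stands on the right? One molecule, `N#C[C:5]1=[N:4][N:8](c2ccccc2)[CH2:2][N:6]1C(F)(F)F`, with a ring of five atoms: C5, N4, N8, C2 and N6. The formal charges of N4 and N8 are gone, and no atom of this molecule carries one.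

Which bonds are new? Two bonds form. C5-N6 joins the carbon end of the chain to the imine nitrogen, and N8-C2 joins the nitrogen end of the chain to the methylene carbon.

Which bonds are gone? No bond breaks outright. N6-C2 drops to a single bond. C5-N4, triple in the open chain, is a double bond in the ring.

What sits at the reacting atoms? C5 bears a cyano group, N8 a phenyl ring and N6 a trifluoromethyl group. C2 bears two hydrogens, and N4 bears no substituent.

The level is B3LYP-D3(BJ)/def2-SVP in the gas phase, for geometries and harmonic frequencies too; for both reaction energies the reactant side's energy is taken off the product side's: a difference between the separate, relaxed molecules of the two sides; in this class two molecules become one; each species counts as an ideal gas at 1 atm, 298.15 K. This step's reaction energy is -57.9 kcal/mol in electronic energy and -40.2 kcal/mol in free energy: a correction of +17.7 kcal/mol. Two molecules end as one, so free motion has turned into vibration: the entropy term alone comes to +14.4 kcal/mol; beside the entropy term stands +3.3 kcal/mol of zero-point energy and thermal enthalpy. For the 22,021 computed steps of whatever class in which two molecules become one, the largest with 28 non-hydrogen atoms, the correction has a median of +18.1 kcal/mol, and four in five lie between +16.1 kcal/mol and +19.7 kcal/mol; for a step whose class is not counted, that gives: electronic reaction energy plus 18.1 kcal/mol, margin 2.0 kcal/mol. That count is mostly of cycloadditions, though, and a whole class of any kind can lie outside its margin, often at about 15 kcal/mol. In this one class 49 steps are counted: median correction +19.2 kcal/mol, four fifths of them between +18.1 kcal/mol and +20.5 kcal/mol; this step's own correction lies under that range. With the class known, add 19.2 kcal/mol to a further step's electronic reaction energy to get the one in free energy, with a margin of 1.3 kcal/mol, that range's farthest reach from its median; both margins are on the correction between the two kinds of energy, neither on the level's own error. On this step the coarser rule gives -39.8 kcal/mol against -40.2 kcal/mol computed: 0.4 kcal/mol apart, inside the coarser rule's margin of 2.0 kcal/mol. The class's rule on this step: -57.9 kcal/mol plus 19.2 kcal/mol gives -38.7 kcal/mol, 1.5 kcal/mol from the computed -40.2 kcal/mol, outside the class's margin of 1.3 kcal/mol; here the coarser rule comes nearer.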